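`Cl[C:9]1=[CH:2][CH:4]=[CH:3]C1.O=C1C=C(Cl)C(=O)[CH:5]=[CH:7]1`

Two carbon-carbon bonds have to be made in this step: C9-C7 forms and C3-C5 forms. Nothing is broken outright. In the diene `Cl[C:9]1=[CH:2][CH:4]=[CH:3]C1`, C9 bears a chlorine and is drawn double-bonded to C2, while C4 is drawn double-bonded to C3. In the partner `O=C1C=C(Cl)C(=O)[CH:5]=[CH:7]1`, C5 and C7 are the two unsubstituted carbons of one ring double bond, each next to a carbonyl group. On the way to the adduct `O=C1C=C(Cl)C(=O)[C@H:5]2[C@H:3]3C[C@:9](Cl)([CH:2]=[CH:4]3)[C@@H:7]12`, C9-C2 drops to a single bond, C4-C3 drops to a single bond, C7-C5 drops to a single bond, and C2-C4 rises to a double bond. At the saddle point the reacting atoms form a ring of six atoms, and the arrangement is exo. The saddle point and the minima on both sides were optimised at B3LYP-D3(BJ)/def2-SVP; each of the other levels enters as a single point on those structures.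

What remains open is a matter of numbers. How high is the barrier at the level of the geometry, and how does the figure differ when these structures are evaluated at each of the other levels? As a convention for what comes next, barriers are counted from the separated molecules; unless something else is named they are given in electronic energy, in the gas phase, at B3LYP-D3(BJ)/def2-SVP.

The shifts are taken level by level, beginning with the levels closest in name to that of the geometry. With the basis set exchanged, going from B3LYP-D3(BJ)/def2-SVP to B3LYP-D3(BJ)/6-31G(d)//B3LYP-D3(BJ)/def2-SVP, in electronic energy in the gas phase, moves the barrier, counted from the separated molecules, by 0.2 kcal/mol, which counts as about the same. For the level whose name lacks the dispersion label, going from B3LYP-D3(BJ)/def2-SVP to B3LYP/6-31G(d)//B3LYP-D3(BJ)/def2-SVP, in electronic energy in the gas phase, raises the barrier, counted from the separated molecules, by 12.7 kcal/mol. With the triple-zeta basis set, going from B3LYP-D3(BJ)/def2-SVP to B3LYP-D3(BJ)/def2-TZVP//B3LYP-D3(BJ)/def2-SVP, in electronic energy in the gas phase, raises the barrier, counted from the separated molecules, by 4.5 kcal/mol. Two levels with other functional names remain. For one of them, going from B3LYP-D3(BJ)/def2-SVP to M06-2X/6-31G(d)//B3LYP-D3(BJ)/def2-SVP, in electronic energy in the gas phase, raises the barrier, counted from the separated molecules, by 2.9 kcal/mol. For the other, going from B3LYP-D3(BJ)/def2-SVP to ωB97X-D/def2-SVP//B3LYP-D3(BJ)/def2-SVP, in electronic energy in the gas phase, raises the barrier, counted from the separated molecules, by 4.7 kcal/mol.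

Now the barriers themselves. The reference point of the comparison is a 6.0 kcal/mol barrier in electronic energy above the separated molecules at B3LYP-D3(BJ)/def2-SVP in the gas phase. The single points then yield a 5.9 kcal/mol barrier in electronic energy above the separated molecules at B3LYP-D3(BJ)/6-31G(d)//B3LYP-D3(BJ)/def2-SVP in the gas phase. Next comes an 18.8 kcal/mol barrier in electronic energy above the separated molecules at B3LYP/6-31G(d)//B3LYP-D3(BJ)/def2-SVP in the gas phase. The third single point returns a 10.5 kcal/mol barrier in electronic energy above the separated molecules at B3LYP-D3(BJ)/def2-TZVP//B3LYP-D3(BJ)/def2-SVP in the gas phase. The calculation also finds an 8.9 kcal/mol barrier in electronic energy above the separated molecules at M06-2X/6-31G(d)//B3LYP-D3(BJ)/def2-SVP in the gas phase. The series of barriers closes with a 10.7 kcal/mol barrier in electronic energy above the separated molecules at ωB97X-D/def2-SVP//B3LYP-D3(BJ)/def2-SVP in the gas phase.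

The reaction energies are quoted for two of these levels only. For the geometry's own level the result is a reaction energy in electronic energy between the separate, relaxed molecules of the two sides at B3LYP-D3(BJ)/def2-SVP in the gas phase that comes to -23.0 kcal/mol. The triple-zeta single points give a reaction energy in electronic energy between the separate, relaxed molecules of the two sides at B3LYP-D3(BJ)/def2-TZVP//B3LYP-D3(BJ)/def2-SVP in the gas phase that comes to -15.9 kcal/mol. Outside that comparison, ωB97M-V/def2-TZVP, which benchmarks usually find more accurate, gives this step a barrier of 12.5 kcal/mol and a reaction energy of -26.6 kcal/mol on the same geometries.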